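The forecaster's first thought on seeing `CC(O)C(O)ON` beside `CC(ON)C(O)O` would have been that two oxygen substituents trade places between neighbouring carbons. The drawn structures say this much to anyone. In `C[CH:2]([OH:3])[CH:7](O)[O:9]N` the hydroxyl oxygen O3 sits on C2, the carbon that also carries the methyl group. The aminooxy oxygen O9 sits on C7, next to a second hydroxyl group that takes no part. In `C[CH:2]([O:9]N)[CH:7](O)[OH:3]` the two oxygens have changed carbons. C2-O3 breaks and C7-O9 breaks, while C7-O3 forms and C2-O9 forms. The four reacting atoms C2, O3, C7 and O9 close a ring of four atoms at the transition state.

The forecaster reasoned that both oxygens would have to bridge the two carbons in one motion. It reasoned that each oxygen would then be partly bonded to both carbons, with poor overlap to either. The forecaster argued that two strong carbon-oxygen bonds would be stretched at once. It thought that neither oxygen should act as a good leaving group in a neutral molecule with no medium around it, and that no proton relay would be there to help. The barrier was therefore expected to lie above that of ordinary rearrangements that run in a single motion.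

On the look of the transition state, the forecaster assumed that swapping the groups between two alike carbons would change the net bonding hardly at all. It concluded that the reaction should be close to thermoneutral and that the transition state should therefore be central. The two new bonds were expected to be partial bonds, stretched beyond a normal single bond yet still showing real overlap. The forecaster judged the aminooxy oxygen to be the weaker nucleophile of the two, so it expected C2-O9 to be the longer of the new bonds.

The geometry comes first in the calculation. For the bonds that are given up, the optimised reactant has a C2-O3 distance of 1.42 Å at the reactant end of the path and a C7-O9 distance of 1.41 Å. At the saddle point these two contacts are stretched: C2-O3 at the transition state, 1.94 Å, is shorter than C7-O9, 2.08 Å. The hydroxyl oxygen approaches its new carbon with a C7-O3 distance of 1.96 Å at the transition state. On this contact, the forecast of 1.94 Å for C7-O3 was 0.02 Å too short, which counts as a hit. The aminooxy oxygen stands off from C2 with a C2-O9 distance of 2.12 Å. The forecast of 1.97 Å for C2-O9 was 0.15 Å too short, which counts as a hit. For reference, the finished bonds show a C7-O3 distance of 1.40 Å at the product end of the path and a C2-O9 distance of 1.42 Å.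

How far each bond has come is a question of bond orders, and here charges are IAO charges and bond orders are Wiberg bond orders in the IAO basis, at B3LYP-D3(BJ)/def2-SVP. Among the breaking bonds, C7-O9 has made 77% of its change in bond order at the transition state, and C2-O3 has made 61% of its change in bond order. Among the forming bonds, C7-O3 has made 34% of its change in bond order, and C2-O9 has made 28% of its change in bond order. At C7, C7-O9 is further along than C7-O3 at the transition state; at C2, at the transition state, C2-O9 is less advanced than C2-O3. The computed path adds that along the path the bonds change in one stage, with a synchronicity of 0.75 at the transition state. The charges on the two oxygens can be followed as well. O9 carries a charge of -0.34 e on O9 at the reactant end of the path and a charge of -0.52 e on O9 at the transition state. O3 carries a charge of -0.54 e on O3 at the reactant end of the path and a charge of -0.66 e on O3 at the transition state. Over the whole set, the four forming and breaking bonds have made 50% of their change in bond order on average. As to where the saddle point lies along the path, the blind forecast that the transition state would be central holds: this is a central transition state.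

The energies remain. For these, the level is ωB97M-V/def2-TZVP//B3LYP-D3(BJ)/def2-SVP in the gas phase and the energies are given in electronic energy, unless something else is named; a barrier is counted from the minimum at the reactant end of the path. The two ends of the path are separated by a -0.8 kcal/mol reaction energy in electronic energy between the minima at the two ends of the path at ωB97M-V/def2-TZVP//B3LYP-D3(BJ)/def2-SVP in the gas phase. The exchange of the two oxygens has to pass over an 85.2 kcal/mol barrier in electronic energy above the minimum at the reactant end of the path at ωB97M-V/def2-TZVP//B3LYP-D3(BJ)/def2-SVP in the gas phase. On that height, the blind forecast of 60.0 kcal/mol for the barrier in electronic energy above the minimum at the reactant end of the path at ωB97M-V/def2-TZVP//B3LYP-D3(BJ)/def2-SVP in the gas phase was 25.2 kcal/mol too low.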